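Question: which bonds change in the step drawn here, and what margin belongs on a further step of its class?

Answer: In the ketene `C[CH:3]=[C:9]=O`, C3 carries a methyl group and one hydrogen and is doubly bonded to C9, whose other double bond goes to the ketene oxygen. In the aldehyde `Fc1ccc([CH:1]=[O:8])cc1`, C1 carries one hydrogen and a benzene ring with fluorine in the para position, and is doubly bonded to O8. The product side is `C[C@@H:3]1[C:9](=O)[O:8][C@@H:1]1c1ccc(F)cc1`. As drawn, from left to right, this step is a [2+2] cycloaddition of a ketene with a carbonyl compound to a beta-lactone.

Two bonds form: C3-C1 joins the methyl-bearing carbon of the ketene to the aldehyde carbon, and C9-O8 joins the central ketene carbon to the aldehyde oxygen. C3-C9 drops to a single bond, and C1-O8 drops to a single bond. The product holds a ring of four atoms, three carbons and one oxygen. C9 bears a doubly bonded oxygen outside this ring, and O8 is the ester oxygen within it. C3 and C1 are stereocentres in the product, each drawn with a defined configuration.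

The energies are electronic, in the gas phase; the geometries come from B3LYP-D3(BJ)/def2-SVP and stay the same at both levels; by reaction energy is meant the difference between the separate, relaxed molecules of the two sides. This step's reaction energy is -23.0 kcal/mol at B3LYP/def2-SVP and -29.2 kcal/mol at B3LYP-D3(BJ)/def2-SVP, a shift of -6.2 kcal/mol. Among the 383 steps counted for this class, the shift has a median of -5.6 kcal/mol, eight of ten from -7.2 kcal/mol to -4.3 kcal/mol; this step, one of those counted, lies inside that span. Given a further step of the class, take 5.6 kcal/mol off the value at B3LYP/def2-SVP, and the result estimates its reaction energy at B3LYP-D3(BJ)/def2-SVP, give or take 1.6 kcal/mol, that span's farthest reach from its median; such a margin covers the move from one level to the other and says nothing of the error left at the second. Worked on this step, -23.0 kcal/mol less 5.6 kcal/mol makes -28.6 kcal/mol, where B3LYP-D3(BJ)/def2-SVP gives -29.2 kcal/mol, a gap of 0.6 kcal/mol, inside the margin.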